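`C[C:5]1=[C:10](C#N)[C@@H:9]2[CH:3]=[CH:4][C@@:7]1(C#N)[CH2:8][CH2:6]2`

The bonds that have to go are C7-C8 and C9-C6, in the reaction `C[C:5]1=[C:10](C#N)[C@@H:9]2[CH:3]=[CH:4][C@@:7]1(C#N)[CH2:8][CH2:6]2>>C[c:5]1[c:7](C#N)[cH:4][cH:3][cH:9][c:10]1C#N.[CH2:6]=[CH2:8]`. Both break, and nothing new is drawn between atoms that were apart. The bridge of C6 and C8 leaves the molecule, and C6-C8 rises to a double bond. What stays behind is the six-membered ring of C5, C10, C9, C3, C4 and C7, with cyano groups on C7 and C10 and the methyl group on C5. The step drawn here, read from left to right, is a retro-Diels-Alder loss of an alkene from a bicyclooctadiene to an arene.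

What has to be known here? How high is the saddle point between these structures, does that height change with the kind of energy quoted, and where does the step end? A barrier needs its terms fixed at the outset. The setting, unless another is named: electronic energy, ωB97M-V/def2-TZVP//B3LYP-D3(BJ)/def2-SVP, the gas phase, with a barrier measured from the reactant at its lowest located minimum. For the climb from the reactant to the saddle point, the calculation arrives at a 35.4 kcal/mol barrier at ωB97M-V/def2-TZVP//B3LYP-D3(BJ)/def2-SVP in the gas phase, in electronic energy, above the reactant at its lowest located minimum.

What becomes of that number once zero-point energy is counted? The corrected climb stands at a 32.7 kcal/mol barrier at ωB97M-V/def2-TZVP//B3LYP-D3(BJ)/def2-SVP in the gas phase, in electronic energy with zero-point energy, above the reactant at its lowest located minimum. And with enthalpy in its place? The answer is a 33.1 kcal/mol barrier at ωB97M-V/def2-TZVP//B3LYP-D3(BJ)/def2-SVP in the gas phase, in enthalpy, above the reactant at its lowest located minimum. Free energy is the next question, and its harmonic form brings a 32.2 kcal/mol barrier at ωB97M-V/def2-TZVP//B3LYP-D3(BJ)/def2-SVP in the gas phase, in free energy (harmonic, 1 atm), above the reactant at its lowest located minimum.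

The treatment after Grimme lets each vibration's entropy lie between that of a harmonic oscillator and that of a free rotor, the softer the vibration the closer to the rotor, while zero-point energy and enthalpy stay harmonic. Put in that way, the same saddle point carries a 32.2 kcal/mol barrier at ωB97M-V/def2-TZVP//B3LYP-D3(BJ)/def2-SVP in the gas phase, in free energy (low modes after Grimme, 1 atm), above the reactant at its lowest located minimum.

Does the standard state move anything? The harmonic form at the molar state has a 32.2 kcal/mol barrier at ωB97M-V/def2-TZVP//B3LYP-D3(BJ)/def2-SVP in the gas phase, in free energy (harmonic, 1 M), above the reactant at its lowest located minimum. The treatment after Grimme at the molar state has a 32.2 kcal/mol barrier at ωB97M-V/def2-TZVP//B3LYP-D3(BJ)/def2-SVP in the gas phase, in free energy (low modes after Grimme, 1 M), above the reactant at its lowest located minimum.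

Where does the step lead, counted between its two ends? The step shows a 1.0 kcal/mol reaction energy at ωB97M-V/def2-TZVP//B3LYP-D3(BJ)/def2-SVP in the gas phase, in electronic energy, between the minima at the two ends of the path. It also shows a -4.6 kcal/mol reaction energy at B3LYP-D3(BJ)/def2-SVP in the gas phase, in electronic energy, between the minima at the two ends of the path.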